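Of the bonds to be made and broken in `COC(=O)[C:2]1=[CH:4][C@@H:9]2C[C@@](C)(F)[C@H:5]1[O:7][C:6]2=O>>COC(=O)[C:2]1=[CH:5][C@](C)(F)C[CH:9]=[CH:4]1.O=[C:6]=[O:7]`, the two that break outright are C9-C6 and C5-O7. The step drawn here, read from left to right, is a retro-Diels-Alder loss of carbon dioxide from the bicyclic adduct of a 2-pyrone and an alkene. The reactant is a bicycle with C5 and C9 as its bridgeheads. Three two-atom bridges join them: C2 and C4, which share a double bond; O7 and C6, a lactone link in which C6 carries a carbonyl oxygen; and a methylene group bonded to the carbon that bears a methyl group and a fluorine atom. C5 carries one hydrogen, and its neighbours are O7, C2 and the carbon with the methyl group and the fluorine atom. C9 carries one hydrogen, and its neighbours are C6, C4 and the methylene group. C2 bears the methyl ester group. Breaking C9-C6 and C5-O7 releases C6 and O7 as carbon dioxide, in which O7-C6 rises to a double bond beside the carbonyl bond of C6. The six-membered carbocycle becomes a cyclohexadiene: C9-C4 rises to a double bond, C2-C5 rises to a double bond, and C4-C2 drops to a single bond. In this diene the ester group stands on the inner carbon C2, and the carbon with the methyl group and the fluorine atom adjoins the end carbon C5. As its zero a barrier has the reactant at its lowest located minimum; nothing was optimised in a solvent model: the gas-phase geometries are kept, and the energy in such a model is computed on them as they are; the level is B3LYP-D3(BJ)/def2-SVP throughout, and the kind of energy is electronic. For this step the calculation gives a barrier of 33.3 kcal/mol in the gas phase and of 33.1 kcal/mol in a conductor-like polarizable continuum model of acetonitrile, and the shift is -0.2 kcal/mol. With 400 steps of this class counted, the barrier shifts by a median of -1.8 kcal/mol, in eight of ten steps by -2.4 kcal/mol to -0.8 kcal/mol; this step belongs to those counted and lies above that span. As for a further step of this class, the barrier in the conductor-like model of acetonitrile is estimated as the one in the gas phase less 1.8 kcal/mol; the margin that goes with the estimate is 1.0 kcal/mol (so far does the span reach from its median); what the margin covers is the shift's spread among the counted steps, not a model's error; more than half of the median shift is margin here (1.0 kcal/mol of 1.8 kcal/mol): the direction carries to a further step, the size much less so. For the step at hand, 33.3 kcal/mol less 1.8 kcal/mol gives 31.5 kcal/mol, while the conductor-like model of acetonitrile gives 33.1 kcal/mol, so that 1.6 kcal/mol lies between the two, outside the margin; without the 1.8 kcal/mol of the rule the gap is 0.2 kcal/mol, the smaller of the two: here the 1.8 kcal/mol takes the estimate further off.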